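In the alkene `CC(=O)O[CH:6]=[CH2:7]` the reacting carbons differ in what they carry. C6 bears one hydrogen and the oxygen of an acetate group, whereas C7 is an unsubstituted methylene end. The partner is the peroxy acid `C[C:2](=[O:4])[O:3][OH:1]`. Its terminal oxygen O1 carries H1 and is joined through O3 to the carbonyl carbon C2, which in turn is double-bonded to O4. The products are the three-membered cyclic ether `CC(=O)O[C@@H:6]1[CH2:7][O:1]1` and the acid `C[C:2]([OH:4])=[O:3]`. Read off the drawings, the bonds C7-O1 and C6-O1 form, as does H1-O4, while O1-H1 and O1-O3 break.

From these structures the forecaster pictured a single oxygen transfer, in which O1 would be handed to both carbons while the peroxide bond opened. It reasoned that the hydrogen shift to O4 would belong to the same motion and not to a separate event, so that the path should run in one stage. The forecaster argued that the oxygen transfer would be advanced at the saddle point while the hydrogen would still rest on O1, and it concluded that C6-O1 would change before H1-O4. The forecaster thought that the acetate oxygen would feed density into the double bond and that the acyl group would pull part of it back, so it expected a moderate barrier. In the carbon-oxygen coordinates the forecaster expected a central transition state.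

Two conventions are needed for what comes next: by bond order is meant the Wiberg bond order in the IAO basis, and barriers are counted from the complex of the two partners; unless something else is named they are given in electronic energy, in the gas phase, at B3LYP-D3(BJ)/def2-SVP.

The place to begin is the reactant end, where the question is how the five bonds stand while O1 is still attached to both H1 and O3. In the calculation, at 1% of the stretch of the path in which the bonds change the electronic energy at B3LYP-D3(BJ)/def2-SVP in the gas phase is 11.0 kcal/mol above the complex of the two partners, with C7-O1 at 2.39 Å (bond order 0.06), C6-O1 at 2.49 Å (0.04), H1-O4 at 1.74 Å (0.10), O1-H1 at 0.99 Å (0.75), O1-O3 at 1.50 Å (0.90).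

Where does the top of the profile lie? According to the computed path, the transition state comes at 33% of the stretch of the path in which the bonds change. On the position of the saddle point, the blind forecast that the transition state would be central does not hold: judged by how far the bond changes have come, the transition state is early.

How high is that top? The path's own level yields a barrier in electronic energy above the complex of the two partners at B3LYP-D3(BJ)/def2-SVP in the gas phase that comes to 21.3 kcal/mol. A single-point evaluation on the same geometry yields a barrier in electronic energy above the complex of the two partners at ωB97M-V/def2-TZVP//B3LYP-D3(BJ)/def2-SVP in the gas phase that comes to 30.7 kcal/mol. The blind forecast of 15.0 kcal/mol for the barrier in electronic energy above the complex of the two partners at B3LYP-D3(BJ)/def2-SVP in the gas phase was 6.3 kcal/mol too low.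

The next matter is the sequence of the bond changes, taken pair by pair. For the two carbon-oxygen bonds of the new ring, along the path C6-O1 lags behind C7-O1. Set against the hydrogen shift, along the path H1-O4 lags behind O1-O3, and along the path H1-O4 and O1-H1 change together. Concerning the pair that the forecast singled out, the blind forecast that C6-O1 would change before H1-O4 along the path stays open: the calculation does not settle it. With regard to the form of the path as a whole, the forecast that the path would run in one stage holds: the path runs in one stage.

What remains is the product end, where the ring bonds to O1 and the position of H1 between its two oxygens are the things to inspect. There, at 98% of the stretch of the path in which the bonds change the electronic energy at B3LYP-D3(BJ)/def2-SVP in the gas phase is 33.0 kcal/mol below the complex of the two partners, with C7-O1 at 1.41 Å (bond order 0.95), C6-O1 at 1.59 Å (0.82), H1-O4 at 0.99 Å (0.72), O1-H1 at 1.65 Å (0.13), O1-O3 at 2.44 Å (0.01).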